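`C[C:6]#[N+:4][N-:9]/[C:10](C)=[C:7](/C1CCC1)[CH3:2]`

The bond to be made is H2-C6 and the bond to be broken is H2-C2 in `C[C:6]#[N+:4][N-:9]/[C:10](C)=[C:7](/C1CCC1)[CH3:2]>>C/[CH:6]=[N:4]/[N:9]=[C:10](/C)[C:7](C1CCC1)=[CH2:2]`. The step drawn here, read from left to right, is a [1,6] shift of hydrogen from a methyl group, cis to the dipole on the far carbon of the vinyl group, to the nitrile carbon of an N-vinyl nitrile imine, giving an azine. This shift is one of two rival steps of this nitrile imine, and this calculation does not show it to beat the other, ring closure to a 4H-pyrazole. The left side is a nitrile imine, with C6 joined to N4 by a triple bond, a formal positive charge on N4 and a formal negative charge on N9. Its vinyl group stands on N9, drawn with the double bond C7-C10; C10 carries a methyl group, and C7 carries a cyclobutyl ring and the methyl carbon C2. H2 is one of the three hydrogens on C2. C6 carries a methyl group and no hydrogen. The atoms C2, C7, C10, N9, N4 and C6 make a chain of six, with the two carbons that exchange H2 at its ends. The right side is an azine without formal charges. The former H2 is bonded to C6, which now has one hydrogen beside its methyl group, and C2 is a methylene end. C6-N4 drops from a triple to a double bond, and C10-N9 rises to a double bond. C2-C7 rises to a double bond, and C7-C10 drops to a single bond. The level is B3LYP-D3(BJ)/def2-SVP in the gas phase, for geometries and harmonic frequencies too; each reaction energy is the difference between the reactant and the product, each at its lowest located minimum: what the product side has, less what the reactant side has; throughout this class one molecule becomes another. This step's reaction energy is -21.2 kcal/mol in electronic energy and -20.8 kcal/mol with zero-point energy: a correction of +0.4 kcal/mol. Every vibration keeps some energy even at absolute zero, its zero-point energy, and the correction is the change of that energy; as many molecules leave as entered, and what changes is how stiff the vibrations are. Over all 17,607 computed steps in which one molecule becomes another, whatever their class, none larger than 26 non-hydrogen atoms, the corrections have 0.0 kcal/mol as their median, and four in five of them lie from -0.9 kcal/mol to +1.9 kcal/mol; for a step whose class is not counted, that gives the rule by the count of molecules: the electronic reaction energy as it stands, margin 1.9 kcal/mol. For the 99 steps counted in this class alone the correction has a median of +0.7 kcal/mol and spans +0.3 kcal/mol to +1.0 kcal/mol in four cases of five; the step told here stands inside that range. Knowing the class sharpens the estimate: add 0.7 kcal/mol to the electronic reaction energy of a further step to reach the one with zero-point energy, margin 0.4 kcal/mol, that range's farthest reach from its median, which covers at least four in five of the counted steps; both margins are on the correction between the two kinds of energy, neither on the level's own error; 0.4 kcal/mol on a median correction of 0.7 kcal/mol: more than half: what the class adds for a further step is the direction of the correction more than a number. Worked on this step, the rule by the count of molecules keeps -21.2 kcal/mol; the calculation has -20.8 kcal/mol; the two lie 0.4 kcal/mol apart, inside the count's margin of 1.9 kcal/mol. By the class's median, -21.2 kcal/mol plus 0.7 kcal/mol, the estimate for this step is -20.5 kcal/mol: a gap of 0.3 kcal/mol to the computed -20.8 kcal/mol, inside the class's margin of 0.4 kcal/mol; the nearer estimate is the class's. B3LYP-D3(BJ)/def2-SVP puts this step's electronic reaction energy too high: on the same geometries ωB97M-V/def2-TZVP gives -28.8 kcal/mol.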